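`C[C:4](C)=[N+:6]=[N-:5].CS/[CH:1]=[CH:2]/C`

C4-C1 and N5-C2 are the bonds to look for in the drawn reaction `C[C:4](C)=[N+:6]=[N-:5].CS/[CH:1]=[CH:2]/C>>CS[C@@H:1]1[C:4](C)(C)[N:6]=[N:5][C@H:2]1C`. The step drawn here, read from left to right, is a 1,3-dipolar cycloaddition of a diazo compound to an alkene. On the left stands the diazo compound, a chain of C4, N6 and N5, with a formal positive charge on the middle atom N6 and a formal negative charge on the terminal atom N5. C4 carries two methyl groups and no hydrogen. Its partner is an alkene with a double bond between C1 and C2. C1 bears a methylthio group, attached through sulfur, and C2 bears a methyl group; these two substituents stand trans across the double bond, and C1 and C2 each bear one hydrogen. On the right stands one neutral molecule, a five-membered ring of C1, C4, N6, N5 and C2, with a double bond between the two nitrogens. The new bond C4-C1 joins the diazo carbon to the sulfur-bearing alkene carbon, and the new bond N5-C2 joins the terminal nitrogen to the methyl-bearing alkene carbon. C4-N6 drops to a single bond, C1-C2 drops to a single bond, and no pair of bonded atoms comes apart. C1 and C2 are stereocentres in the product as drawn. Reaction energies are differences between the separate, relaxed molecules of the two sides; the comparison is of electronic energies in the gas phase; one set of geometries, optimised at B3LYP-D3(BJ)/def2-SVP, serves both levels. The reaction energy of this step is -34.0 kcal/mol at B3LYP-D3(BJ)/def2-SVP, -41.5 kcal/mol at ωB97M-V/def2-TZVP: the reaction energy shifts by -7.5 kcal/mol. Within the class, over 719 counted steps, shifts run from -7.4 kcal/mol to -4.4 kcal/mol in eight cases of ten, with a median of -5.9 kcal/mol; among those counted, this step lies under that span. On a further step of the class, the estimate of the reaction energy at ωB97M-V/def2-TZVP is the value at B3LYP-D3(BJ)/def2-SVP less 5.9 kcal/mol, give or take 1.5 kcal/mol (how far the span above reaches from its median); it is the shift's spread that the margin measures: how near either level comes to the true value is another matter. For this step the rule yields -34.0 kcal/mol less 5.9 kcal/mol, that is -39.9 kcal/mol, against -41.5 kcal/mol at ωB97M-V/def2-TZVP; 1.6 kcal/mol apart, outside the margin.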